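Exam question: which bonds change in the step `O=[C:6]=[CH:2]Cl.C1C[CH:7]=[CH:3]O1>>O=[C:6]1[C@H:2](Cl)[C@@H:3]2OCC[C@H:7]12`, and what barrier does the calculation give for it?

Answer: the bonds to be made are C2-C3 and C6-C7. No sigma bond has to be broken. C2-C6 drops to a single bond, and C7-C3 drops to a single bond.

The structures say where these changes happen. The left partner is chloroketene. Its central carbon, C6, is doubly bonded to the oxygen on one side and to C2 on the other, and C2 carries the chlorine and one hydrogen. The right partner is a dihydrofuran, a five-membered ring with one oxygen and one carbon-carbon double bond, C7-C3. C3 is bonded to the ring oxygen and C7 to a ring methylene group, and each of them carries one hydrogen.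

Now count neighbours. C6 has two in the ketene and three in the product. C2, C3 and C7 each have three in the partners and four in the product. The pairing is fixed by the drawing: the oxygen-bearing C3 is joined to the chlorine-bearing C2, and C7 is joined to C6. The oxygen stays on C6 as a carbonyl group, the chlorine stays on C2, and the ring oxygen stays on C3. No hydrogen changes its atom, and both partners enter whole, with nothing lost.

The product as drawn is a cyclobutanone fused to the five-membered ring of the dihydrofuran, and the bond shared by the two rings is C7-C3. C2, C3 and C7 are its three stereocentres.

The height of the barrier for this step is the next question.

Energies are electronic, at B3LYP-D3(BJ)/def2-SVP; the barrier is counted from the complex of the two partners; each number in a solvent rests on single points at the gas-phase geometries and is set against the gas phase; 0.5 kcal/mol or less counts as about the same.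

The calculation gives a barrier of 6.0 kcal/mol in the gas phase.

For acetonitrile, the conductor-like model lowers the barrier by 5.5 kcal/mol; SMD lowers it by 6.0 kcal/mol.

For toluene, the conductor-like model lowers the barrier by 2.8 kcal/mol; SMD lowers it by 2.8 kcal/mol.

Of the two solvents in the conductor-like model, acetonitrile gives the lower barrier, by 2.7 kcal/mol.

Charges are IAO charges.

The labelled atoms are, as drawn, C2 and C6 of the ketene and C3 and C7 of the ring double bond: C2-C3 and C6-C7 form, and C2-C6 and C7-C3 each drop to a single bond.

Signs aside, the labelled atoms bear about as much charge at the transition state as at the reactant end of the path.

Take 100 steps computed alike whose labelled atoms bear about as much charge, signs aside, at the transition state: acetonitrile in the conductor-like model lowers the barrier in 48 of them, leaves it about the same in 35 and raises it in 17; this step is among the 48 with the lower barrier; in SMD acetonitrile lowers this step's barrier.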